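`C[C:8](C)=[N+:9]=[N-:5].FC(F)[C:3]#[CH:2]`

I start with the ring in which the bonds change: five reacting atoms at the saddle point, C8, N9, N5, C3 and C2, all read off `C[C:8](C)=[N+:9]=[N-:5].FC(F)[C:3]#[CH:2]>>C[C:8]1(C)[N:9]=[N:5][C:3](C(F)F)=[CH:2]1`. As drawn, from left to right, this step is a 1,3-dipolar cycloaddition of a diazo compound to an alkyne. I go round the ring. C8 carries two methyl groups and is the carbon end of the diazo unit. N9 is the middle nitrogen and N5 the terminal one. On the alkyne, C3 bears the difluoromethyl group and C2 bears the hydrogen. Two bonds form: C8-C2 and N5-C3. C8-N9 drops to a single bond. C2-C3 drops to a double bond. The drawing settles that much.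

Now I need energies, and those come from the calculation. The saddle point and the minima on both sides were optimised at B3LYP-D3(BJ)/def2-SVP, and I call that the geometry's own level. Every other level here is a single point on those geometries. Three questions stay open. How high is the barrier at each level? What is the reaction energy at each? And how far does each barrier lie from the one at the geometry's own level?

Unless something else is named, an energy here is an electronic energy at B3LYP-D3(BJ)/def2-SVP in the gas phase and a barrier is counted from the separated molecules. I take the geometry's own level to begin with, and the calculation gives a barrier that comes to 5.4 kcal/mol in electronic energy above the separated molecules at B3LYP-D3(BJ)/def2-SVP in the gas phase. I keep the method and swap the basis set, and on the same geometries I get a barrier that comes to 4.3 kcal/mol in electronic energy above the separated molecules at B3LYP-D3(BJ)/6-31G(d)//B3LYP-D3(BJ)/def2-SVP in the gas phase. Then I take another functional with another basis set, which brings a barrier that comes to 7.0 kcal/mol in electronic energy above the separated molecules at M06-2X/6-311+G(d,p)//B3LYP-D3(BJ)/def2-SVP in the gas phase. The remaining pair of functional and basis set comes with a barrier that comes to 10.3 kcal/mol in electronic energy above the separated molecules at ωB97X-D/def2-TZVP//B3LYP-D3(BJ)/def2-SVP in the gas phase.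

Now the other end of the path, in the same order. The geometry's own level gives a -60.0 kcal/mol reaction energy in electronic energy between the separate, relaxed molecules of the two sides at B3LYP-D3(BJ)/def2-SVP in the gas phase. With the swapped basis set I have a -63.3 kcal/mol reaction energy in electronic energy between the separate, relaxed molecules of the two sides at B3LYP-D3(BJ)/6-31G(d)//B3LYP-D3(BJ)/def2-SVP in the gas phase. The next level on the same geometries yields a -61.9 kcal/mol reaction energy in electronic energy between the separate, relaxed molecules of the two sides at M06-2X/6-311+G(d,p)//B3LYP-D3(BJ)/def2-SVP in the gas phase. The last one carries a -61.6 kcal/mol reaction energy in electronic energy between the separate, relaxed molecules of the two sides at ωB97X-D/def2-TZVP//B3LYP-D3(BJ)/def2-SVP in the gas phase.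

That leaves the third question, and I keep my order for it. I begin with the swapped basis set: from B3LYP-D3(BJ)/def2-SVP to B3LYP-D3(BJ)/6-31G(d)//B3LYP-D3(BJ)/def2-SVP the barrier, counted from the separated molecules, falls by 1.1 kcal/mol; both barriers are in electronic energy in the gas phase. The second level on those geometries is next: from B3LYP-D3(BJ)/def2-SVP to M06-2X/6-311+G(d,p)//B3LYP-D3(BJ)/def2-SVP the barrier, counted from the separated molecules, rises by 1.6 kcal/mol; both barriers are in electronic energy in the gas phase. I end with the third level on those geometries: from B3LYP-D3(BJ)/def2-SVP to ωB97X-D/def2-TZVP//B3LYP-D3(BJ)/def2-SVP the barrier, counted from the separated molecules, rises by 4.9 kcal/mol; both barriers are in electronic energy in the gas phase.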